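The bonds that change can be read off the labelled reaction `O[C:2](NCC[CH3:6])=[O:8]>>O[C:2]1([OH:8])NCC[CH2:6]1`. The reactant is an open chain: a propyl group on the nitrogen of a carbamic acid. The product is a five-membered ring of one nitrogen and four carbons, one of which bears two hydroxyl groups. C2-C6 forms, O8-H6 forms and C6-H6 breaks.

Bond by bond, the Wiberg order (IAO basis, at B3LYP-D3(BJ)/def2-SVP) at the reactant end of the path, then at the transition state, then at the product end: C2-C6 0.00, 0.23, 0.95; O8-H6 0.00, 0.53, 0.86; C6-H6 0.96, 0.25, 0.00; C2-O8 1.66, 1.13, 0.94.

C6-H6 is a bond of the terminal methyl group, and C2-C6 joins that carbon to the carbonyl carbon; among the bonds that form or break the one furthest along at the transition state is C6-H6, which breaks, at 74% of its change in bond order; the one least far along is C2-C6, which forms, at 24%.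

The synchronicity at the transition state is 0.73: it is counted only over the bonds that form or break (C2-C6, O8-H6 and C6-H6), not over those that only change their order, and 1 would mean that all of them have gone through the same share of their change in bond order.

In e, and once more in the order reactant end of the path, transition state, product end, the named atoms bear these IAO charges, at B3LYP-D3(BJ)/def2-SVP: C6 -0.38, -0.62, -0.27; H6 0.13, 0.32, 0.34; O8 -0.53, -0.56, -0.54; C2 0.57, 0.59, 0.49.

C6 is the carbon at the free end of the propyl chain, two methylene groups away from the nitrogen. In the calculation, of the three places it is at the transition state that C6 is most negative: by 0.24 e against the reactant end of the path, by 0.35 e against the product end.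

H6 begins as one of the hydrogens on that methyl carbon and ends in a hydroxyl group on the ring. The computed charges show that on the way to the transition state H6 has become more positive by 0.19 e: the largest such shift among the named atoms.

Reactant end of the path, transition state, product end: in that order, the sum of the Wiberg orders of the changing bonds that end at one atom: C6 (C2-C6 and C6-H6): 0.96, 0.48, 0.95, the transition state's the lowest of the three; H6 (O8-H6 and C6-H6): 0.96, 0.78, 0.86, the transition state's neither the lowest nor the highest of the three by as much as 0.10.

Of every 100 named atoms, in the steps computed for this set as this one was, that have two or more changing bonds and are more negative at the transition state than at either end of the path, the sum of these bonds' orders is lowest at the transition state, by 0.10 or more against both ends, in 95, neither lowest nor highest by that much in 5, and highest in 0; C6 is one of the 95 with the lowest sum at the transition state.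

The four reacting atoms, the methyl carbon, its hydrogen, the carbonyl oxygen and the carbonyl carbon, form a ring of four atoms at the transition state. For this passage of H6 to the oxygen and the closure of the ring at the carbonyl carbon, the calculation gives a barrier in electronic energy above the minimum at the reactant end of the path at ωB97M-V/def2-TZVP//B3LYP-D3(BJ)/def2-SVP in the gas phase that comes to 84.6 kcal/mol.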